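`C1C[N+:8]([O-:9])=[CH:5]C1.c1cc(C[C:3]#[CH:4])co1`

The ring of atoms in which the bonds change has five members: C5, N8 and O9 come from one partner, C4 and C3 from the other. The reaction as drawn is `C1C[N+:8]([O-:9])=[CH:5]C1.c1cc(C[C:3]#[CH:4])co1>>c1cc(C[C:3]2=[CH:4][C@H:5]3CCC[N:8]3[O:9]2)co1`. As drawn, from left to right, this step is a 1,3-dipolar cycloaddition of a nitrone to an alkyne. The left-hand partner `[O-:9][N+:8]1=[CH:5]CCC1` holds C5 in a double bond to N8, and N8 carries a formal positive charge; O9 is bonded to N8 alone and carries a formal negative charge. C5 bears one hydrogen, and its remaining neighbour is a methylene carbon of the saturated chain that leads round to N8. The other partner `[CH:4]#[C:3]Cc1ccoc1` holds C3 and C4 in a triple bond: C4 is the terminal carbon with its hydrogen, and C3 bears a methylene group that links it to a furan ring. The furan ring is drawn unchanged on the right-hand side.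

Two bonds form, C5-C4 and O9-C3, and they close a new ring through C3, C4, C5, N8 and O9. In that ring, as drawn on the right, C5-N8 drops to a single bond, and C4-C3 is a double bond. C5 is now a stereocentre, and C5 and N8 are shared by the new ring and the ring that the left-hand partner brought along, so the drawn product has two fused rings.

The setting, unless another is named: electronic energy, B3LYP-D3(BJ)/def2-SVP, the gas phase, with a barrier measured from the complex of the two partners. Bond orders are Wiberg bond orders in the IAO basis and charges are IAO charges. Along the path, the atoms to look at are C5 and C4 on one side of the ring, and O9 and C3 on the other. How far apart do they stand on the way up, and what energy goes with that place? At 25% of the stretch of the path in which the bonds change, the electronic energy at B3LYP-D3(BJ)/def2-SVP in the gas phase is 15.5 kcal/mol above the complex of the two partners, with C5-C4 at 2.33 Å (bond order 0.19), O9-C3 at 2.29 Å (0.16).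

Where does the transition state lie? The transition state comes at 39% of the stretch of the path in which the bonds change. How high is that saddle point? The calculation finds a barrier that comes to 17.7 kcal/mol in electronic energy above the complex of the two partners at B3LYP-D3(BJ)/def2-SVP in the gas phase. Beside it stands a barrier that comes to 20.2 kcal/mol in electronic energy above the complex of the two partners at ωB97M-V/def2-TZVP//B3LYP-D3(BJ)/def2-SVP in the gas phase. How far have the two forming bonds come at the saddle point? Early or late is judged here by the bond orders: on average the two forming bonds have come 31% of their way at the transition state (early under 40%, late over 60%), which makes it early; the place on the way, in per cent of the stretch, is a second measure. Along the path the bonds change in one stage.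

The atoms to look at next are once more C5 and C4, and with them O9 and C3. At 98% of the stretch of the path in which the bonds change, the electronic energy at B3LYP-D3(BJ)/def2-SVP in the gas phase is 30.1 kcal/mol below the complex of the two partners, with C5-C4 at 1.58 Å (bond order 0.97), O9-C3 at 1.45 Å (0.96). At 98% of that stretch the path is not yet at its end: the energy there lies 8.9 kcal/mol above the minimum at the product end of the path. The step as a whole has a reaction energy that comes to -39.0 kcal/mol in electronic energy between the minima at the two ends of the path at B3LYP-D3(BJ)/def2-SVP in the gas phase.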